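What could the forecaster see? The drawn structures, the list of bonds that change, the method and the medium. It saw no energy, no distance, no bond order. I hold myself to the same view for now.

The reactant is `C1C[C:6]1([OH:7])[CH2:3][OH:1]`. I read it slowly. C6 is a carbon of the three-membered ring. It carries the hydroxyl oxygen O7, and O7 carries H7. C6 also carries the exocyclic carbon C3. C3 carries O1, and O1 carries H1. The products are `O=C1CC1`, `C=O` and `[H][H]`.

Now the bonds. C3-C6 breaks. O1-H1 breaks. O7-H7 breaks. H1-H7 forms. O1-C3 rises to a double bond. C6-O7 rises to a double bond. I count the reacting atoms: H7, O7, C6, C3, O1, H1. Six atoms, so they close one ring at the saddle point.

Next, the forecaster's reasoning. The forecaster reasoned that three bonds are given up for one new single bond and two new pi bonds. It reasoned that joining two hydroxyl hydrogens to each other should be a poorly matched transfer, since both were thought to leave with the character of protons. The forecaster held that a trigonal carbon should sit badly in a three-membered ring, so the ketone product would be destabilised. The forecaster concluded that the change should cost energy overall, and that the transition state should therefore lie toward the products. It expected both oxygen-hydrogen bonds to be considerably stretched there. It expected a costly barrier.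

I turn to the geometry that the calculation gives. In the reactant I find O1-H1 at 0.98 Å in the reactant as the data set optimised it and O7-H7 at 0.98 Å. The calculated saddle point shows H1-H7 at 0.85 Å and O1-H1 at 1.46 Å and C3-C6 at 2.03 Å and O7-H7 at 1.44 Å at the transition state. The calculation gives it a single imaginary frequency of 1094i cm-1.

How far has each bond come? I need a convention here: bond orders are Wiberg bond orders in the IAO basis and charges are IAO charges, at B3LYP-D3(BJ)/def2-SVP on the data set's geometries. On the two oxygen-hydrogen bonds: O1-H1 has made 67% of its change in bond order at the transition state, and O7-H7 has made 66% of its change in bond order. On the other two: C3-C6 has made 58% of its change in bond order, and H1-H7 has made 56% of its change in bond order. Over all four, the four forming and breaking bonds have made 62% of their change in bond order on average. The calculation also gives a synchronicity of 0.95 at the transition state.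

Now the energies. A word on convention: energies are given in electronic energy at B97-D3/def2-mSVP in the gas phase, unless something else is named, and a barrier is counted from the reactant as the data set optimised it. The energies at B97-D3/def2-mSVP are those of the data set of Grambow, Pattanaik and Green; the set checked that the motion of the imaginary mode fits the bonds that change and reports no path followed down from the saddle point; bond orders, charges and any energy named at B3LYP-D3(BJ)/def2-SVP are ours, on the data set's geometries. For the climb the calculation gives a barrier of 83.3 kcal/mol in electronic energy at B97-D3/def2-mSVP in the gas phase (above the reactant as the data set optimised it). Between the two sides the calculation gives a reaction energy of 35.0 kcal/mol in electronic energy at B97-D3/def2-mSVP in the gas phase (between the two sides as the data set optimised them). For the back reaction the calculation gives a reverse barrier of 48.3 kcal/mol in electronic energy at B97-D3/def2-mSVP in the gas phase (above the products as the data set optimised them together, as one complex).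

I go guess by guess. On the height: the blind forecast of 65.0 kcal/mol for the barrier in electronic energy at B97-D3/def2-mSVP in the gas phase (above the reactant as the data set optimised it) came out 18.3 kcal/mol too low. On the position of the saddle point: the blind forecast that the transition state would be late holds: the saddle point is late. On the bond at the hydroxymethyl oxygen: the blind forecast of 1.35 Å for O1-H1 at the transition state came out 0.11 Å too short, which counts as a hit. On the bond at the ring hydroxyl: the forecast of 1.40 Å for O7-H7 came out 0.04 Å too short, which counts as a hit.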